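Student: What happens on the atoms and in the bonds of the four-membered ring when the hydrogen next to the ring oxygen leaves its carbon?

Tutor: Start from the drawing. `C[C@H:3]1[O:7]C[C:6]1=O>>C[C-:3]=[O+:7]C[CH:6]=O` The reactant is a four-membered ring made of one oxygen and three carbons, one of them a ketone carbon, with a methyl group on the neighbouring ring carbon. In the product the ring is open: a chain with an aldehyde group at one end and, at the other, a carbon drawn with a negative formal charge, doubly bonded to an oxygen drawn with a positive one. One bond forms, C6-H3. Two bonds break, C3-H3 and C3-C6. At the transition state C3, H3 and C6 form a three-membered ring, and the C3-O7 bond lies outside it.

Reactant end of the path, transition state, product end: in that order, the Wiberg orders (IAO basis, at B3LYP-D3(BJ)/def2-SVP) of the bonds that change: C6-H3 0.01, 0.80, 0.89; C3-H3 0.92, 0.07, 0.01; C3-C6 0.93, 0.64, 0.04; C3-O7 0.93, 1.43, 1.42.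

H3 starts on the methyl-bearing ring carbon C3 and ends on the carbonyl carbon C6, which was its direct neighbour in the ring. In the computed structure, the synchronicity at the transition state is 0.73: it is counted only over the bonds that form or break (C6-H3, C3-H3 and C3-C6), not over those that only change their order, and 1 would mean that all of them have gone through the same share of their change in bond order.

Atom by atom, the IAO charge, at B3LYP-D3(BJ)/def2-SVP, in e at the reactant end of the path, then at the transition state, then at the product end: O7 -0.42, -0.23, -0.23; C3 0.05, 0.22, -0.04; H3 0.14, 0.06, 0.10; C6 0.37, 0.19, 0.26.

C3 is the carbon that carries the methyl group, sits next to the ring oxygen, and is drawn with the negative formal charge in the product. In the calculation, C3 is more positive at the transition state than at either end of the path: by 0.17 e than at the reactant end, by 0.26 e than at the product end. C6 is the ketone carbon of the ring and becomes the aldehyde carbon of the chain once H3 is attached to it. Along the path, among the named atoms C6 has become more negative by 0.18 e on the way to the transition state, more than any other. O7 is the ring oxygen, bonded to C3 on one side and to a methylene group on the other, and the product drawing gives it the positive formal charge. By the computed charges, among the named atoms O7 has become more positive by 0.19 e on the way to the transition state, more than any other.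

For this opening of the ring with the passage of H3 from C3 to C6, the calculation gives a barrier in electronic energy above the minimum at the reactant end of the path at ωB97M-V/def2-TZVP//B3LYP-D3(BJ)/def2-SVP in the gas phase that comes to 58.9 kcal/mol.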